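`[NH2+:2](CCC)[C@@]([O-:3])(c1sc(c(C)c1C(c1cc(ccc1)C(F)(F)F)=O)C)OCC(F)(F)F.c1cc[c:8](=[O:5])[nH:4]c1`

What does the barrier of this step come to, and how stretched are N2-H2 and N4-H4 at the saddle point, in `[NH2+:2](CCC)[C@@]([O-:3])(c1sc(c(C)c1C(c1cc(ccc1)C(F)(F)F)=O)C)OCC(F)(F)F.c1cc[c:8](=[O:5])[nH:4]c1>>C(c1cccc(C(F)(F)F)c1)(c1c([C@@]([OH:3])(OCC(F)(F)F)[NH:2]CCC)sc(C)c1C)=O.[n:4]1[c:8]([OH:5])cccc1`?

The forecaster thought of the pyridone as a shuttle that works with both of its ends at once. The step is a proton relay via 2-pyridone that turns a zwitterionic tetrahedral adduct into the neutral form.

Read the drawn structures with me. In the substrate, N2 carries a positive charge and bears H2, O3 carries a negative charge, and both sit on the same carbon, which also holds the trifluoroethoxy group and the thiophene ring. In the pyridone, N4 bears H4 and C8 bears O5. On the product side, O3 bears the former H4, O5 bears the former H2, and neither N2 nor N4 holds a charge. Two bonds form, O3-H4 and H2-O5, and two break, N2-H2 and N4-H4.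

The forecaster reasoned that the substrate should be high in energy in the gas phase, with separated charges on centres bonded to the same carbon. It judged that O3 should remain a very strong base and that the ammonium should be a strong acid. It thought O5 should be a good acceptor. The forecaster argued that cancelling the charges would give a large driving force. It expected proton motion and some reorganisation of the heavy atoms to be all that the barrier should have to pay for.

The forecaster pictured one concerted but uneven transfer. It reasoned that O3 should be the strongest driving partner, so H4 should sit largely on O3 in the transition state. The forecaster inferred that the charge growing on O5 would then pull H2 from N2. It expected N4-H4 to be well beyond its normal length, and it expected N2-H2 to be moderately stretched.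

Now we can put the structures to the calculation. Both energies and geometries were taken from OrbMol v2, which is a neural network potential. Values are gas-phase electronic energy, counted from the path's first minimum; at the reactant end the molecules lie together as one complex.

For the step as a whole, the computation yields a reaction energy that comes to -2.3 kcal/mol from the first minimum to the last, with the products together as one complex. At this level, and counted from complex to complex, the driving force is smaller than the forecaster expected. Your question about height brings us to a 4.3 kcal/mol barrier. The blind guess of 2.5 kcal/mol for the barrier ended up 1.8 kcal/mol too low. A single conformer and arrangement of the partners was followed, and a lower one is not ruled out.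

Now look at the picture of the saddle point, beginning with the two bonds that form. H2-O5 in the transition structure, 1.47 Å, is longer than O3-H4, 1.14 Å. For comparison, the product has O3-H4 at 1.00 Å at the product end and an H2-O5 distance of 1.00 Å at the product end of the path.

A second measure helps here. GFN2-xTB provided the Wiberg bond orders. On that measure the saddle point has a bond order of 0.51 for O3-H4 at the transition state and a bond order of 0.20 for H2-O5. The two bonds that break come out at a bond order of 0.68 for N2-H2 and a bond order of 0.36 for N4-H4. The pyridone part of the structure has a bond order of 1.36 for O5-C8.

Finally, the lengths you asked about. In the reactant, the computation yields N2-H2 measuring 1.05 Å at the path's reactant end and an N4-H4 distance of 1.05 Å at the path's start. The saddle point shows N2-H2 of length 1.11 Å at the saddle point. The forecast of 1.20 Å for N2-H2 turned out 0.09 Å too long. On the pyridone side, the computed structure has N4-H4 of length 1.36 Å in the transition structure. The guess of 1.45 Å for N4-H4 ended up 0.09 Å too long. The potential stands in for ωB97M-V in def2-TZVPD. The energy of the saddle point was lowered by three tenths of a kcal/mol, a shift fitted to DFT on like steps. Electronic energies hold no zero-point energy, and a hydrogen moves in this step. Not drawn is a hydrogen bond at the start and at the transition state, from a hydrogen on nitrogen of the substrate to a carbonyl oxygen of the substrate.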